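Begin with what is drawn: `CC(OC(N1CCN(CC1)C(c1cc2c(cc(OCCC[C:6]#[CH:2])cc2)oc1=O)=O)=O)(C)C.c1cc(ccc1F)C[N:5]=[N+:7]=[N-:9]>>CC(OC(N1CCN(CC1)C(c1cc2c(oc1=O)cc(cc2)OCCC[c:6]1[cH:2][n:5]([n:7][n:9]1)Cc1ccc(F)cc1)=O)=O)(C)C`. This is a cycloaddition of an azide to a terminal alkyne that gives the 1,4-triazole. In the substrate C2 and C6 are joined by a triple bond, with hydrogen on C2 and a saturated chain of three methylene groups on C6. That chain ends in an oxygen on the ring system that carries the amide and the carbamate. In the fluorobenzyl azide N5 bears the benzyl group, and N7 stands between N5 and N9. In the product N5 is bonded to C2, N9 is bonded to C6, and the triazole ring has closed. What has to be known here? How high the barrier stands, and how long C2-N5 and C6-N9 are at the saddle point.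

What can be argued from the drawing alone? The forecaster was shown the drawings, the bonds that change, the method and the questions, but no number. The forecaster judged the alkyne unactivated because its only substituent was a saturated chain. It reasoned that the coumarin carbonyl groups and the carbamate were too remote to polarise the triple bond. The forecaster reasoned that the methylene group would insulate the fluorine. It expected a barrier like that of a simple alkyl azide adding to a simple alkyl alkyne. The forecaster assumed that bending both the azide and the alkyne would be the main cost. It reasoned that dispersion contact between the fluorobenzyl ring and the flat coumarin could stabilise the transition state in the gas phase. For the lengths, the alkyl chain on C6 was expected to make that carbon harder to approach. It expected C2 to be reached easily since it carried only hydrogen. The forecaster judged that the substituent on N5 would do little to impede the approach to C2. So the forecaster expected C2-N5 to be somewhat shorter than C6-N9.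

Before any figure is trusted, where does it come from? The origin of both geometries and energies is OrbMol v2, which is a neural network potential. The potential was trained to match ωB97M-V with def2-TZVPD. Energies and geometries both carry a correction from a small network trained on related steps at the potential's target DFT level. Barriers count from the separate molecules, in gas-phase electronic energy.

How high is the climb, then? The calculation arrives at a barrier of 14.6 kcal/mol. The blind guess of 18.0 kcal/mol for the barrier turned out 3.4 kcal/mol too high. The path began from one initial conformer.

What of the two sides of the step? They are separated by a reaction energy of -79.3 kcal/mol between the separated, relaxed molecules of the two sides.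

Next comes the saddle point itself, and a sceptic asks what the bond numbers mean before reading them. GFN2-xTB gave charges and Wiberg bond orders. Does charge move between the reactants? The substrate has given up electron density at the saddle point, and the fluorobenzyl azide has taken up electron density at the transition state. What of the bonds that the reactants bring in? Here the computed structure has a C2-C6 bond order of 2.59 at the saddle point, an N5-N7 bond order of 1.49 and an N7-N9 bond order of 2.05. And the bonds that form? The same structure carries a C2-N5 bond order of 0.25 and a C6-N9 bond order of 0.26.

A length needs a reference. The optimised product supplies a C2-N5 distance of 1.35 Å at the end of the path and a C6-N9 distance of 1.36 Å in the path's last minimum.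

One question remains open: the distances at the transition state. For the bond to N5 the calculation finds a C2-N5 separation of 2.12 Å at the transition state. The guess of 2.14 Å for C2-N5 ended up 0.02 Å too long. For the bond to N9 it has C6-N9 of length 2.15 Å in the transition state. The guess of 2.24 Å for C6-N9 came out 0.09 Å too long.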